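Let us begin with what the drawing gives us. We write the step on the board: `[CH:6]#[N+:9][NH-:3].Fc1cccc(C[C:5]#[CH:7])c1>>Fc1cccc(C[c:5]2[nH:3][n:9][cH:6][cH:7]2)c1`. In `[CH:6]#[N+:9][NH-:3]`, C6 carries one hydrogen and a triple bond to N9. N9 has the positive formal charge, and its neighbour N3 has the negative formal charge and a hydrogen. In `Fc1cccc(C[C:5]#[CH:7])c1`, the triple bond joins C5 and C7. C7 is the terminal carbon with its hydrogen, and C5 bears the methylene group that leads to the fluorinated benzene ring.

Two bonds form, C6-C7 and N3-C5, and the product holds C5, N3, N9, C6 and C7 in one ring. As drawn, from left to right, this step is a 1,3-dipolar cycloaddition of a nitrile imine to an alkyne. At the saddle point, the reacting atoms form a ring of five atoms.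

The saddle point and the minima on both sides are optimised at B3LYP-D3(BJ)/def2-SVP, and every other level is a single point on those geometries. We write on the board the setting, unless another is named: electronic energy, B3LYP-D3(BJ)/def2-SVP, the gas phase, with a barrier measured from the complex of the two partners. What happens to the barrier when we change the level? Which way does each shift go, and by how much?

We begin by taking one term out of the geometry's own level: at B3LYP-D3(BJ)/def2-SVP, in electronic energy, the D3(BJ) dispersion term lowers the barrier, counted from the complex of the two partners, by 1.2 kcal/mol. Next we change the functional and keep the basis set: set against B3LYP-D3(BJ)/def2-SVP, PBE0-D3(BJ)/def2-SVP//B3LYP-D3(BJ)/def2-SVP moves the barrier, counted from the complex of the two partners, by 0.9 kcal/mol: the two values count as about the same; both barriers are in electronic energy in the gas phase. Then we change functional and basis set alike: set against B3LYP-D3(BJ)/def2-SVP, ωB97X-D/6-311+G(d,p)//B3LYP-D3(BJ)/def2-SVP raises the barrier, counted from the complex of the two partners, by 2.3 kcal/mol; both barriers are in electronic energy in the gas phase.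

Now the barriers themselves, level by level, in the same order. On the geometries optimised at B3LYP-D3(BJ)/def2-SVP, the saddle point's and those of the minima on both sides, the barrier in electronic energy above the complex of the two partners in the gas phase comes to 10.5 kcal/mol at B3LYP-D3(BJ)/def2-SVP, 11.7 kcal/mol at B3LYP/def2-SVP, 9.6 kcal/mol at PBE0-D3(BJ)/def2-SVP and 12.8 kcal/mol at ωB97X-D/6-311+G(d,p).

What about the whole step, from the minimum on one side to the minimum on the other? Our calculation arrives at a -105.0 kcal/mol reaction energy in electronic energy between the minima at the two ends of the path at B3LYP-D3(BJ)/def2-SVP in the gas phase. Next on the board comes a -104.5 kcal/mol reaction energy in electronic energy between the minima at the two ends of the path at B3LYP/def2-SVP//B3LYP-D3(BJ)/def2-SVP in the gas phase. The third entry is a -116.4 kcal/mol reaction energy in electronic energy between the minima at the two ends of the path at PBE0-D3(BJ)/def2-SVP//B3LYP-D3(BJ)/def2-SVP in the gas phase. The fourth and final entry is a -108.4 kcal/mol reaction energy in electronic energy between the minima at the two ends of the path at ωB97X-D/6-311+G(d,p)//B3LYP-D3(BJ)/def2-SVP in the gas phase.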